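The question: how high is the barrier of this step at each of five levels of theory, and how far does each value stand from the value at the level where the geometry was found?

In `C=C[N:2]=[N+:1]=[N-:4]` a vinyl group sits on N2, the neighbouring N1 carries the formal positive charge, and N4 at the end of the chain carries the formal negative charge. In `C/[CH:5]=[CH:9]\[N+](=O)[O-]` a methyl group sits on C5 and a nitro group on C9, so the two reacting carbons of the alkene bear different groups. The reaction as drawn is `C=C[N:2]=[N+:1]=[N-:4].C/[CH:5]=[CH:9]\[N+](=O)[O-]>>C=C[N:2]1[N:1]=[N:4][C@@H:9]([N+](=O)[O-])[C@H:5]1C`.

As drawn, from left to right, this step is a 1,3-dipolar cycloaddition of an azide to an alkene.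

Two bonds form, N2-C5 and N4-C9, and C5-C9 and N1-N2 each drop to a single bond. The drawn product has a five-membered ring of three nitrogens and two carbons. The vinyl group stays on N2, the methyl group on C5 and the nitro group on C9.

The saddle point and the minima on both sides were optimised at B3LYP-D3(BJ)/def2-SVP in the gas phase. Each of the other levels is a single point on those structures. What barrier does the geometry's own level give? What does each of the other levels give for this same saddle point? And how far does each value stand from the first?

Unless something else is named, an energy here is an electronic energy at B3LYP-D3(BJ)/def2-SVP in the gas phase and a barrier is counted from the separated molecules. The starting value for this saddle point is a 12.8 kcal/mol barrier in electronic energy above the separated molecules at B3LYP-D3(BJ)/def2-SVP in the gas phase. The first single point on the same structures yields an 11.8 kcal/mol barrier in electronic energy above the separated molecules at B3LYP-D3(BJ)/6-31G(d)//B3LYP-D3(BJ)/def2-SVP in the gas phase. With the next basis set, the calculation arrives at a 16.6 kcal/mol barrier in electronic energy above the separated molecules at B3LYP-D3(BJ)/def2-TZVP//B3LYP-D3(BJ)/def2-SVP in the gas phase. The third single point brings an 18.5 kcal/mol barrier in electronic energy above the separated molecules at ωB97M-V/def2-TZVP//B3LYP-D3(BJ)/def2-SVP in the gas phase. The series closes with a 20.7 kcal/mol barrier in electronic energy above the separated molecules at ωB97X-D/def2-TZVP//B3LYP-D3(BJ)/def2-SVP in the gas phase.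

Now the two ends of the path, the separate reactants and the product with its new ring. The starting value on this side is a reaction energy that comes to -27.1 kcal/mol in electronic energy between the separate, relaxed molecules of the two sides at B3LYP-D3(BJ)/def2-SVP in the gas phase. The first single point yields a reaction energy that comes to -28.3 kcal/mol in electronic energy between the separate, relaxed molecules of the two sides at B3LYP-D3(BJ)/6-31G(d)//B3LYP-D3(BJ)/def2-SVP in the gas phase. Next in the series stands a reaction energy that comes to -20.9 kcal/mol in electronic energy between the separate, relaxed molecules of the two sides at B3LYP-D3(BJ)/def2-TZVP//B3LYP-D3(BJ)/def2-SVP in the gas phase. The third single point brings a reaction energy that comes to -30.6 kcal/mol in electronic energy between the separate, relaxed molecules of the two sides at ωB97M-V/def2-TZVP//B3LYP-D3(BJ)/def2-SVP in the gas phase. The series closes with a reaction energy that comes to -27.8 kcal/mol in electronic energy between the separate, relaxed molecules of the two sides at ωB97X-D/def2-TZVP//B3LYP-D3(BJ)/def2-SVP in the gas phase.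

That leaves the distance of each barrier from the starting value, taken in the same sequence. For the first single point, from B3LYP-D3(BJ)/def2-SVP to B3LYP-D3(BJ)/6-31G(d)//B3LYP-D3(BJ)/def2-SVP the barrier, counted from the separated molecules, moves by 1.0 kcal/mol: the two values count as about the same; both barriers are in electronic energy in the gas phase. For the next basis set, from B3LYP-D3(BJ)/def2-SVP to B3LYP-D3(BJ)/def2-TZVP//B3LYP-D3(BJ)/def2-SVP the barrier, counted from the separated molecules, rises by 3.8 kcal/mol; both barriers are in electronic energy in the gas phase. For the third single point, from B3LYP-D3(BJ)/def2-SVP to ωB97M-V/def2-TZVP//B3LYP-D3(BJ)/def2-SVP the barrier, counted from the separated molecules, rises by 5.7 kcal/mol; both barriers are in electronic energy in the gas phase. For the end of the series, from B3LYP-D3(BJ)/def2-SVP to ωB97X-D/def2-TZVP//B3LYP-D3(BJ)/def2-SVP the barrier, counted from the separated molecules, rises by 7.9 kcal/mol; both barriers are in electronic energy in the gas phase.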